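Note to self: start with what sits where in `COC(=O)[CH:6]=[N+:3]=[N-:4].C/[N:5]=[CH:9]/CC(F)(F)F>>COC(=O)[C@H:6]1[N:3]=[N:4][N:5](C)[C@H:9]1CC(F)(F)F`. The diazo compound `COC(=O)[CH:6]=[N+:3]=[N-:4]` carries a methyl ester group on C6, and C6 also bears one hydrogen. The imine `C/[N:5]=[CH:9]/CC(F)(F)F` has a methyl group on N5, while C9 bears one hydrogen and a methylene group that ends in a trifluoromethyl group.

The step drawn here, read from left to right, is a 1,3-dipolar cycloaddition of a diazo compound to an imine.

Diazo side: the chain runs C6, N3, N4, drawn with a double bond from C6 to N3 and another from N3 to N4. N3 carries a formal plus charge. N4, the terminal atom, carries a formal minus charge. Imine side: C9 and N5 are joined by a double bond. That makes five reacting atoms, three from the diazo compound and two from the imine. The ends of the chain are C6 and N4, and they pair with the two imine atoms: C6 with C9, N4 with N5.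

Two bonds form in this step, C6-C9 and N4-N5. C6-N3 drops to a single bond, and C9-N5 drops to a single bond. Between N3 and N4 the drawing has a double bond on both sides of the arrow. The ester group, the methyl group on N5 and the side chain on C9 stand on none of the bonds that change, and every atom of both molecules stands in the product.

New in the product `COC(=O)[C@H:6]1[N:3]=[N:4][N:5](C)[C@H:9]1CC(F)(F)F` is a five-membered ring through C6, N3, N4, N5 and C9. N3 and N4 now carry no formal charge, N5 now has three single bonds, and C6 and C9 are now stereocentres as drawn.

In this class two molecules meet at the saddle point; level, geometries and harmonic frequencies: B3LYP-D3(BJ)/def2-SVP; ideal gases, 298.15 K, 1 atm each; barriers count from the separated molecules. Added here are the changes in zero-point energy and thermal enthalpy and the entropy term, which is minus the temperature times the change in entropy. In electronic energy 19.8 kcal/mol, in free energy 34.5 kcal/mol: this reaction's correction comes to +14.7 kcal/mol. By itself the entropy term is +13.9 kcal/mol: two molecules that moved freely are one unit at the saddle point, and that motion is now vibration. 54 reactions of the class are counted: their median correction is +14.7 kcal/mol, and four of five run from +13.8 kcal/mol to +15.8 kcal/mol; here it lies inside that range. Adding 14.7 kcal/mol to the electronic barrier of each of these reactions gave the one in free energy to within 1.1 kcal/mol in at least four cases in five: the margin to keep. For this reaction the sum is 34.5 kcal/mol, the computed barrier 34.5 kcal/mol: a gap of 0.0 kcal/mol, inside the margin.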